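`[BH3-:9][NH3+:5].FC(F)[CH:2]=[O:6]`

H5-O6 has to form. H9-C2 has to form. H5-N5 has to break, and so does B9-H9. C2-O6 drops to a single bond. That is my list of changes, so I start by placing the atoms.

One partner is `[BH3-:9][NH3+:5]`. B9 and N5 are joined to each other. B9 carries a formal negative charge and three hydrogens, H9 among them. N5 carries a formal positive charge and three hydrogens, H5 among them. The other partner is `FC(F)[CH:2]=[O:6]`. C2 is double-bonded to O6, holds one hydrogen and carries the difluoromethyl group. O6 holds no hydrogen. The two fluorines stay where they are, and the carbon that bears them stands nowhere on my list.

The step drawn here, read from left to right, is a transfer of two hydrogens from an amine borane to a carbonyl group.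

Now I write down where the atoms have to end up. One molecule is `[OH:6][CH2:2]C(F)F`, with the former H9 on C2 and the former H5 on O6. C2 then holds two hydrogens, and O6 holds one. The other is `[BH2:9][NH2:5]`, with B9 and N5 still joined and the formal charges gone. B9 and N5 each give up one hydrogen.

So two bonds form and two bonds break, and all four involve a hydrogen. H9 goes from boron to carbon. H5 goes from nitrogen to oxygen. Those four labels are what I follow.

Four things are open. Where on the path does the transition state lie? How high is it? At that point, how do B9-H9 and H5-N5 compare? Do H5-O6 and H5-N5 change in concert, or one after the other? I make no call yet. I let the path answer.

I fix my terms now. The level is B3LYP-D3(BJ)/def2-SVP in the gas phase and the energies are given in electronic energy, unless something else is named; a barrier is counted from the complex of the two partners. The bond orders are of Wiberg's kind, in the IAO basis and the charges are IAO charges.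

I walk the path from the reactant end. I keep my eyes on four lengths and four bond orders, the ones at H9 and H5. 1% into the stretch of the path in which the bonds change, the electronic energy at B3LYP-D3(BJ)/def2-SVP in the gas phase stands at 0.8 kcal/mol above the complex of the two partners; H5-O6 is 1.80 Å long (bond order 0.07), H9-C2 is 1.93 Å long (0.10), H5-N5 is 1.04 Å long (0.83), B9-H9 is 1.24 Å long (0.84).

I move on to the top of the climb. Where does it sit? The transition state comes at 41% of the stretch of the path in which the bonds change. Judged by how far the bond changes have come, the transition state is early.

How high is it? The climb comes out as a barrier of 2.6 kcal/mol in electronic energy above the complex of the two partners at B3LYP-D3(BJ)/def2-SVP in the gas phase and as a barrier of 5.5 kcal/mol in electronic energy above the complex of the two partners at ωB97M-V/def2-TZVP//B3LYP-D3(BJ)/def2-SVP in the gas phase.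

I stay at that saddle point and compare the two bonds that have to break. At the transition state, H5-N5 is less advanced than B9-H9. Then I take the pair at H5 there. At the transition state, H5-O6 and H5-N5 are about equally far along.

How do H5-O6 and H5-N5 run across the whole path? Along the path H5-O6 and H5-N5 change together. And the bonds as a set? Along the path the bonds change in one stage.

I commit to that and go on past the saddle point. I take the same four bonds again. 49% into the stretch of the path in which the bonds change, the electronic energy at B3LYP-D3(BJ)/def2-SVP in the gas phase stands at 1.6 kcal/mol above the complex of the two partners; H5-O6 is 1.33 Å long (bond order 0.34), H9-C2 is 1.30 Å long (0.53), H5-N5 is 1.20 Å long (0.55), B9-H9 is 1.44 Å long (0.39). At 49% of that stretch the path is not yet at its end: the energy there lies 29.9 kcal/mol above the minimum at the product end of the path. The calculation finds a -28.3 kcal/mol reaction energy in electronic energy between the minima at the two ends of the path at B3LYP-D3(BJ)/def2-SVP in the gas phase.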